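The reactant `C[C:7]([CH3:8])=[CH:5][N-:2][N+:9]#[C:4]C1CC1` carries a cyclopropyl group on the nitrile carbon C4 and two methyl groups on C7, and one of these methyl groups, C8, holds H8; the product is `C[C:7](=[CH2:8])/[CH:5]=[N:2]\[N:9]=[CH:4]\C1CC1`. The step drawn here, read from left to right, is a [1,6] shift of hydrogen from a methyl group, cis to the dipole on the far carbon of the vinyl group, to the nitrile carbon of an N-vinyl nitrile imine, giving an azine. This shift is one of two rival steps of this nitrile imine, and this calculation does not show it to beat the other, ring closure to a 4H-pyrazole. The reactant is a neutral molecule with separated formal charges: N9 bears the positive charge and N2 the negative one. N2 is singly bonded to C5, which carries one hydrogen and is double-bonded to C7. C4 is triply bonded to N9 and holds no hydrogen. The product is an azine with no formal charges on N2 and N9. H8 passes from C8 to C4: the H8-C8 bond breaks and the new H8-C4 bond forms. C8, a methyl carbon in the reactant, becomes a methylene end, and C8-C7 rises to a double bond. C7-C5 drops to a single bond, and C5-N2 rises to a double bond. N9-C4 is drawn as a double bond in the product, where C4 carries the former H8, the cyclopropyl group and N9. Each reaction energy is taken between the reactant and the product, each at its lowest located minimum; electronic energies in the gas phase are used throughout; the two levels differ in how the energy is computed, not in the structures: the geometries are those of B3LYP-D3(BJ)/def2-SVP. This step's reaction energy reads -18.2 kcal/mol at B3LYP-D3(BJ)/def2-SVP and -19.5 kcal/mol at B3LYP-D3(BJ)/def2-TZVP, a shift of -1.3 kcal/mol. For this class (99 counted steps), the shift has a median of -1.4 kcal/mol, eight of ten from -1.9 kcal/mol to -0.7 kcal/mol; among those counted, this step lies inside that span. Given a further step of the class, the class's rule gives that step's reaction energy at B3LYP-D3(BJ)/def2-TZVP as the one at B3LYP-D3(BJ)/def2-SVP less 1.4 kcal/mol, usually to within 0.7 kcal/mol, that span's farthest reach from its median; it is the shift's spread that the margin measures: how near either level comes to the true value is another matter. Applied to this step, the rule turns -18.2 kcal/mol into -19.6 kcal/mol (less 1.4 kcal/mol), where B3LYP-D3(BJ)/def2-TZVP gives -19.5 kcal/mol; the two values lie 0.1 kcal/mol apart, inside the margin; without the median shift the two values lie 1.3 kcal/mol apart.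

How often such an estimate holds was counted on some computed cases of the class; for further cases it may hold less often.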